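`[Pd+:2]([c:3]1[n+](c(C)cc(C(=O)O)c1)[O-:5])(<-[OH:8][B-:7](O)([c:6]1cccs1)[OH:1])<-[P:4](c1ccccc1-c1c(cccc1OC)OC)(C1CCCCC1)C1CCCCC1`

On both sides of the step, Pd2 holds C3 of a pyridine oxide ring and P4 of a phosphine, while O8 stays bonded to both Pd2 and B7. C3 stands next to the ring nitrogen, which carries O5; a methyl group sits on the other side of that nitrogen, and a carboxylic acid sits across the ring from it. The step reads `[Pd+:2]([c:3]1[n+](c(C)cc(C(=O)O)c1)[O-:5])(<-[OH:8][B-:7](O)([c:6]1cccs1)[OH:1])<-[P:4](c1ccccc1-c1c(cccc1OC)OC)(C1CCCCC1)C1CCCCC1>>[Pd:2]([c:3]1cc(cc([n+]1[O-:5])C)C(O)=O)(<-[OH:8][B:7](O)[OH:1])(<-[P:4](c1ccccc1-c1c(cccc1OC)OC)(C1CCCCC1)C1CCCCC1)[c:6]1sccc1`. The step is the transmetalation of an aryl boronate to palladium. B7 carries three oxygens, one of them O8 and another bearing H1, along with a thienyl ring attached through C6, and this ring is the group that moves. In the first drawing Pd2 bears a positive charge and B7 a negative one, and in the second both charges are gone. The neural network potential OrbMol v2 produced both geometries and energies. The phosphine is dimethoxybiphenylyl dicyclohexylphosphine, bound through P4.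

The drawing leaves three questions open. Does C6 reach Pd2 before the transfer begins? Which groups face each other across Pd2 at the saddle point? Does H1 find O5 along the way?

C6 already touches Pd2 at the start, though the drawing shows no bond between the two. C6 leaves B7 for Pd2. The potential mimics ωB97M-V/def2-TZVPD. Pd2-C6 passes from 2.32 Å at the start to 2.15 Å in the transition structure and to 2.02 Å at the end. C6-B7 is 1.65 Å at the start and 1.90 Å at the saddle point. At the transition state the total of the angles between the oxygens at B7 comes to 340°; it is 331° at the start and 360° at the end. The bonds that stay read as follows. Pd2-C3 is 1.97 Å at the saddle point, against 1.96 Å at the start and 1.97 Å at the end. At the saddle point Pd2-P4 stands at 2.33 Å; it is 2.28 Å at the start and 2.42 Å at the end. At the start Pd2-O8 is 2.11 Å, at the transition state 2.13 Å. At the saddle point C6 stands opposite P4, and O8 opposite C3. The contact H1···O5 measures 2.3 Å in the transition state, against 6.1 Å at the start and 1.9 Å at the end.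

What is the barrier? Gas-phase electronic energy is meant, measured from the starting minimum, except where stated. The path crosses a saddle point 12.7 kcal/mol above the start in electronic energy, and the step has a free energy barrier of 13.3 kcal/mol at 298 K (low modes after Grimme). A single initial conformer stands behind the barrier. The second minimum sits 3.9 kcal/mol below the first in electronic energy, and the free energy of the step at 298 K comes to -4.6 kcal/mol. That leaves 16.6 kcal/mol in electronic energy for the reverse step. No further arrangement of the groups round palladium was computed.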